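`CCC(C)=[C:9]=[O:2].CO[C:4](C)=[C:5]=O`

The question is which bonds among C4, C5, C9 and O2 have to be made and which have to be broken in `CCC(C)=[C:9]=[O:2].CO[C:4](C)=[C:5]=O>>CC/C(C)=[C:9]1\[O:2][C:5](=O)[C@@:4]1(C)OC`, and what the barrier of this step comes to.

The step drawn here, read from left to right, is a [2+2] cycloaddition of two ketenes to a 4-alkylidene beta-lactone (the diketene type).

The bonds to make are C4-C9 and C5-O2. None of the bonds between these atoms breaks outright: C4-C5 drops to a single bond, and C9-O2 drops to a single bond. The partner that brings C9 and O2 is `CCC(C)=[C:9]=[O:2]`. Its ketene unit runs from an unlabelled alkene carbon through C9 to O2. C9 is the central carbon of that unit, with a double bond on each side and no substituent of its own, while the ethyl group and the methyl group stand on the unlabelled carbon next to it. The partner that brings C4 and C5 is `CO[C:4](C)=[C:5]=O`. Here the substituents stand on a reacting atom: C4 carries a methoxy group and a methyl group and has its double bond to C5. C5 is the central carbon of this second ketene and also holds an unlabelled oxygen by a double bond, which stays in place. New in `CC/C(C)=[C:9]1\[O:2][C:5](=O)[C@@:4]1(C)OC` is a four-membered ring of C4, C5, O2 and C9, with O2 as the ring oxygen between C5 and C9. C4 is now a saturated stereocentre bearing the methoxy and methyl groups, C5 is the carbonyl carbon of the lactone, and C9 holds an exocyclic double bond to the carbon with the ethyl and methyl groups.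

Electronic energies in the gas phase, barriers from the separated molecules; both levels on geometries from B3LYP-D3(BJ)/def2-SVP.

The barrier of this step: 17.9 kcal/mol at M06-2X/def2-TZVP; 16.5 kcal/mol at ωB97M-V/def2-TZVP; the move, -1.4 kcal/mol.

Eight of ten of the 266 steps of its class computed alike show a move between -1.8 kcal/mol and -0.3 kcal/mol, with a median of -0.9 kcal/mol: this step lies inside that span.

What to allow for on a next step of this class computed alike: 0.9 kcal/mol around the barrier at M06-2X/def2-TZVP with the class's median added, as in eight of ten or more of these steps.

On this step itself 17.9 kcal/mol with the median added gives 17.0 kcal/mol, 0.5 kcal/mol from the 16.5 kcal/mol at ωB97M-V/def2-TZVP: within that allowance.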